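Seeing the two reactants, `C1[N:1]=[N:3]1` and `C[N:2](C)[C:6](=O)O`, the forecaster thought at once of a four-centre exchange, and it reasoned that such an arrangement should be electronically unfavourable. What the drawn structures show is plain enough. One reactant is a three-membered ring holding a nitrogen-nitrogen double bond. The other carries a dimethylamino nitrogen, N2, on a carboxyl carbon, C6. In the product `C[N:2](C)[N:3]1C[N:1]1[C:6](=O)O` the carboxyl group sits on N1 and the dimethylamino group on N3. So N1-C6 forms, N3-N2 forms, N2-C6 breaks, and N1-N3 drops to a single bond. The reacting atoms make a ring of four atoms at the transition state.

The forecaster argued that several things should push the barrier up. It reasoned that N2-C6 is strengthened by conjugation of the nitrogen lone pair with the carbonyl group, and that this conjugation would have to be given up. It thought the ring nitrogens would be weak nucleophiles. It expected the new bond between N3 and N2 to be a weak one, which should give scant compensation at the transition state. On the helping side, the forecaster assumed that the carbonyl carbon could accept N1 in a partly tetrahedral fashion, so the carboxyl group should migrate with greater ease than a saturated carbon. Weighing these, the forecaster concluded that the barrier would fall within the range it assumed for four-centre insertions of this kind.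

On the geometry, the forecaster reasoned that the transition state should be shifted toward the product side. It expected the acyl carbon to keep its bonding by attaching to N1 before N2 had left. N1-C6 should therefore be close to its final length, and N2-C6 was expected to be stretched a good deal.

The energies are electronic energies at B3LYP-D3/TZVP in the gas phase, each side as the set optimised it, each molecule on its own: the energies and the saddle point come from the RGD1 data set, which assigned the saddle point to this reaction with a trained classifier and reports no path followed from it at a DFT level. Ours are the bond orders (Wiberg, IAO basis) and the IAO charges, at B3LYP-D3(BJ)/def2-SVP on the set's geometries.

Take the new bond to the carboxyl carbon to begin with. The optimised saddle point has N1-C6 measuring 1.89 Å at the transition state, with a bond order of 0.42 for N1-C6. On that distance, the forecast of 1.60 Å for N1-C6 came out 0.29 Å too short.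

Next is the bond that has to go. The same structure shows N2-C6 measuring 1.59 Å and a bond order of 0.75 for N2-C6. The forecast of 2.10 Å for N2-C6 came out 0.51 Å too long.

The third bond is the nitrogen-nitrogen link to the dimethylamino group. Here the calculation finds N3-N2 measuring 1.80 Å, and the bond order of N1-C6 at the transition state, 0.42, is smaller than that of N3-N2, 0.63. The ring's own nitrogen-nitrogen bond comes with a bond order of 1.20 for N1-N3 at the transition state.

How far has each bond come in this one picture? In shares of the change: N1-C6 has made 41% of its change in bond order, N2-C6 has made 37% of its change in bond order, and N3-N2 has made 65% of its change in bond order. Across the set, the three forming and breaking bonds have made 48% of their change in bond order on average. As to where the saddle point stands between the two sides: the blind forecast that the transition state would be late does not hold: the transition state is central.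

Now the energies. The product side comes with a 16.1 kcal/mol reaction energy. For the way back there is a 45.7 kcal/mol reverse barrier above the product. In the forward direction the computed result is a barrier above the separate reactants that comes to 61.8 kcal/mol. For this height, the blind forecast of 68.0 kcal/mol for the barrier came out 6.2 kcal/mol too high.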